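`C=C[C:5](=[CH2:4])[CH2:6][CH2:2][NH2:1]`

A: Begin with the bonds. C4-H1 forms. N1-H1 breaks and C6-C2 breaks. The starting molecule is `C=C[C:5](=[CH2:4])[CH2:6][CH2:2][NH2:1]`, a chain that ends in an amino group, with H1 on N1.

B: And the bonds in between?

A: C2-N1 rises to a double bond, and C6-C5 rises to a double bond. C5-C4 drops to a single bond. The products are `C=C[C:5]([CH3:4])=[CH2:6]` and `[NH:1]=[CH2:2]`, so one molecule becomes two.

B: Trace the reacting atoms for me.

A: N1, C2, C6, C5, C4 and H1. At the saddle point these reacting atoms form a ring of six atoms, with H1 passing from N1 to C4.

B: The vinyl group on C5 keeps its drawn bonds on both sides of the arrow?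

A: Yes, it is drawn the same in reactant and product.

B: Then the open questions. How high is the barrier for this step? How does the number differ when other levels are applied as single points on the optimised structures? What does the dispersion term do to it?

A: A convention is needed before any energy: the level is B3LYP-D3(BJ)/def2-SVP in the gas phase and the energies are given in electronic energy, unless something else is named; a barrier is counted from the minimum at the reactant end of the path.

B: Good. Now the barriers, the geometry's own level at the head of the list.

A: In the calculation, on the geometries optimised at B3LYP-D3(BJ)/def2-SVP, the saddle point's and those of the minima on both sides, the barrier in electronic energy above the minimum at the reactant end of the path in the gas phase comes to 42.0 kcal/mol at B3LYP-D3(BJ)/def2-SVP, 42.8 kcal/mol at B3LYP/def2-SVP and 49.6 kcal/mol at ωB97M-V/def2-TZVP.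

B: And the energy between the two ends of the path, in the same order of levels?

A: The geometry's own level yields a reaction energy of 15.5 kcal/mol in electronic energy between the minima at the two ends of the path at B3LYP-D3(BJ)/def2-SVP in the gas phase. Leaving the dispersion term out, one obtains a reaction energy of 13.6 kcal/mol in electronic energy between the minima at the two ends of the path at B3LYP/def2-SVP//B3LYP-D3(BJ)/def2-SVP in the gas phase. The third level returns a reaction energy of 16.9 kcal/mol in electronic energy between the minima at the two ends of the path at ωB97M-V/def2-TZVP//B3LYP-D3(BJ)/def2-SVP in the gas phase.

B: Now the shifts in the barrier against the geometry's own level. What of the dispersion term?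

A: Here, at B3LYP-D3(BJ)/def2-SVP, in electronic energy, the D3(BJ) dispersion term moves the barrier, counted from the minimum at the reactant end of the path, by 0.8 kcal/mol, which counts as about the same.

B: And the third level?

A: For this saddle point, going from B3LYP-D3(BJ)/def2-SVP to ωB97M-V/def2-TZVP//B3LYP-D3(BJ)/def2-SVP, in electronic energy in the gas phase, raises the barrier, counted from the minimum at the reactant end of the path, by 7.6 kcal/mol.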